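The bonds to make and the bonds that only change their order all carry atom labels in the reaction as drawn: `[CH:2]#[N+:6][NH-:1].O=[N+]([O-])c1ccc([C:4]#[CH:3])cc1>>O=[N+]([O-])c1ccc(-[c:4]2[nH:1][n:6][cH:2][cH:3]2)cc1`. On the left stand two partners, the nitrile imine `C#[N+][NH-]` and the alkyne `C#Cc1ccc([N+](=O)[O-])cc1`, and on the right stands one molecule, `O=[N+]([O-])c1ccc(-c2ccn[nH]2)cc1`. The step drawn here, read from left to right, is a 1,3-dipolar cycloaddition of a nitrile imine to an alkyne.

Two new bonds have to be made: C2-C3 and N1-C4. Nothing on the list is cut outright. N6-N1, C2-N6 and C3-C4 all survive into the product with their atoms still joined, and each of the three goes down in bond order along the path.

Take the nitrile imine. It is a chain of three heavy atoms, C2, N6 and N1. C2 is a bare end: it carries one hydrogen and no other group, and it is drawn with a triple bond to N6. N6 carries the formal plus charge and no hydrogen. N1 carries the formal minus charge and one hydrogen. Neither end of this partner bears a substituent beyond those hydrogens.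

Now the alkyne. It is a terminal one: C3 is the end carbon, with one hydrogen, and C4 is the inner carbon, which bears a benzene ring. That ring carries a nitro group in the para position, on the ring carbon opposite the one joined to C4. No bond of the nitro group changes in this step.

The new bonds join C2 to C3, the two carbons that each carry a hydrogen, and N1 to C4, the nitrogen with its hydrogen to the carbon with the aryl group. At the saddle point the reacting atoms C2, C3, C4, N1 and N6 form a ring of five atoms.

The product has a ring of five atoms as drawn, with three carbons and two nitrogens side by side. C4 bears the nitrophenyl group and stands next to N1, which keeps its hydrogen. C2 and C3 keep theirs, and N6 has none.

How far have C2-C3 and N1-C4 come at the saddle point, and where does this step stand among others of its class?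

A bond's progress is the share made of its change in Wiberg bond order from end to end of the path; the energies, electronic, in the gas phase, at B3LYP-D3(BJ)/def2-SVP, count from the complex of the two partners. 9.5 kcal/mol is the barrier, -105.2 kcal/mol the reaction energy. At the saddle point C2-C3 measures 2.27 Å (bond order 0.25) and N1-C4 measures 2.55 Å (bond order 0.15). The 149 steps of its class, computed alike, have a median of 15% for how far the two forming bonds have come at the saddle point, and eight of ten lie between 13% and 17%; here it is 15% on the mean: this step lies inside that span. Up to a reaction energy of -107.9 kcal/mol, their median, these steps make up the more downhill half, with saddle points at a median of 14%; the other half at 16%: 2 points apart, the more downhill half the less far along, but step by step the tie is weak (a correlation of +0.44 between reaction energy and progress; under +0.50): in this class the two halves do not part clearly; this step is of the less downhill half. The 87 classes computed alike, cut in three by their median reaction energies: in the most downhill third (-107.9 kcal/mol to -31.5 kcal/mol) the classes' saddle points lie at a median of 27%, in the middle third at 39%, in the third at the uphill end (-9.5 kcal/mol to +39.7 kcal/mol) at 51%; this step's class, at -107.9 kcal/mol, is of the first third; for related steps textbooks know this direction, the more downhill the earlier the saddle point, as the Hammond postulate. In this step's class the bonds have come within 2 points of the class's median in eight of ten or more of the steps: so much to allow for on a next step of the class.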